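I start with what is drawn. The diene is `C=C/C=C/OC`, with labels `CO/[CH:1]=[CH:8]/[CH:9]=[CH2:5]`. C1 carries a methoxy group. C5 is a bare methylene end. Between them sit C8 and C9, each with one hydrogen.

The partner is `O=C1C=CCO1`, with labels `O=C1OC[CH:2]=[CH:7]1`. It is a ring of five atoms, a lactone. C7 is bonded to the carbonyl carbon. C2 is bonded to the ring methylene next to the ring oxygen.

Now the product, `CO[C@@H:1]1[CH:8]=[CH:9][CH2:5][C@@H:7]2C(=O)OC[C@H:2]12`. C5-C7 forms. C1-C2 forms. Two bonds form, none breaks. C9-C8 rises to a double bond. C5-C9 drops to a single bond. C8-C1 drops to a single bond. C7-C2 drops to a single bond. I note the pairing of ends. The carbon with the methoxy group joins C2, and the methylene end joins C7, the carbon beside the carbonyl group.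

At the saddle point the reacting atoms form a ring of six atoms, and its shape is endo. I commit to that and move on.

What is open? How high is the barrier at the level that found the geometries? What do the other levels give as single points on those same structures? By how much does each stand apart from the geometry's own level, and which way?

I need a convention before any energy: the level is B3LYP-D3(BJ)/def2-SVP in the gas phase and the energies are given in electronic energy, unless something else is named; a barrier is counted from the separated molecules.

Barriers come next. For this cycloaddition, keeping the structures of the saddle point and of the minima on both sides as B3LYP-D3(BJ)/def2-SVP gave them, the barrier in electronic energy above the separated molecules in the gas phase is 15.5 kcal/mol at B3LYP-D3(BJ)/def2-SVP, 13.5 kcal/mol at PBE0-D3(BJ)/def2-SVP and 23.5 kcal/mol at ωB97X-D/def2-TZVP.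

Now the reaction energies, in the same order of levels. The geometry's own level yields a -37.3 kcal/mol reaction energy in electronic energy between the separate, relaxed molecules of the two sides at B3LYP-D3(BJ)/def2-SVP in the gas phase. The second level has a -46.4 kcal/mol reaction energy in electronic energy between the separate, relaxed molecules of the two sides at PBE0-D3(BJ)/def2-SVP//B3LYP-D3(BJ)/def2-SVP in the gas phase. The third has a -35.7 kcal/mol reaction energy in electronic energy between the separate, relaxed molecules of the two sides at ωB97X-D/def2-TZVP//B3LYP-D3(BJ)/def2-SVP in the gas phase.

Only now the shifts of the barrier. For the second level, set against B3LYP-D3(BJ)/def2-SVP, PBE0-D3(BJ)/def2-SVP//B3LYP-D3(BJ)/def2-SVP lowers the barrier, counted from the separated molecules, by 2.0 kcal/mol, both in electronic energy in the gas phase. For the third level, set against B3LYP-D3(BJ)/def2-SVP, ωB97X-D/def2-TZVP//B3LYP-D3(BJ)/def2-SVP raises the barrier, counted from the separated molecules, by 8.0 kcal/mol, both in electronic energy in the gas phase.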